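`C1COC([C:5](C2OCCO2)=[O+:2][O-:8])O1.C[OH:7]`

C5-O7 has to form, O8-H7 has to form and O7-H7 has to break, and all three belong to one drawn reaction: `C1COC([C:5](C2OCCO2)=[O+:2][O-:8])O1.C[OH:7]>>C[O:7][C:5](C1OCCO1)(C1OCCO1)[O:2][OH:8]`. As drawn, from left to right, this step is an addition of the O-H bond of a single water or alcohol molecule across a carbonyl oxide, computed in the gas phase.

Take the left side of the drawing. C5 is bonded to O2 by a double bond and carries two identical five-membered rings, each ring holding two oxygen atoms and joined to C5 through the ring carbon between them. O2 bears a positive formal charge and is bonded to O8, which bears a negative formal charge. The alcohol is methanol: O7 carries a methyl group and H7.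

On the right side every atom is drawn neutral. C5 has four single bonds, to O7, to O2 and to the two rings, and C5-O2 drops to a single bond. O2 and O8 stay joined on both sides, and the chain from C5 through O2 ends at O8 with the former H7 on it. In the drawing H7 ends on O8 and O7 ends on C5. Both rings and the methyl group stand on the right side as they stand on the left. The drawing leaves open what the path does with these bonds.

The bonds to look at along the path are C5-O7, O8-H7 and O7-H7. What follows is electronic energy at B3LYP-D3(BJ)/def2-SVP in the gas phase wherever nothing else is named, with each barrier counted from the complex of the two partners. Charges are IAO charges and bond orders are Wiberg bond orders in the IAO basis. Once 25% of the stretch of the path in which the bonds change lies behind, the electronic energy at B3LYP-D3(BJ)/def2-SVP in the gas phase has come to 2.1 kcal/mol above the complex of the two partners; C5-O7 measures 2.14 Å (bond order 0.23), O8-H7 measures 1.63 Å (0.18), O7-H7 measures 1.02 Å (0.69).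

Where does the transition state lie? The transition state comes at 33% of the stretch of the path in which the bonds change.

How far have the three bonds come there? Early or late is judged here by the bond orders: on average the three forming and breaking bonds have come 21% of their way at the transition state (early under 40%, late over 60%), which makes it early; the place on the way, in per cent of the stretch, is a second measure.

How high is the barrier at the transition state? The calculation gives a barrier above the complex of the two partners, in electronic energy at B3LYP-D3(BJ)/def2-SVP in the gas phase that comes to 2.3 kcal/mol. Beside it stands a barrier above the complex of the two partners, in electronic energy at ωB97M-V/def2-TZVP//B3LYP-D3(BJ)/def2-SVP in the gas phase that comes to 2.6 kcal/mol.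

Does H7 leave O7 and then reach O8, or do O7-H7 and O8-H7 change in one movement? Along the path O8-H7 and O7-H7 change together. At the transition state, O8-H7 and O7-H7 are about equally far along. The path runs in one stage.

At what place on the path does each of the three bonds reach half of its change? C5-O7 reaches half of its change at 48% of the stretch of the path in which the bonds change, O8-H7 reaches half of its change at 48% of that stretch, and O7-H7 reaches half of its change at 48% of that stretch.

Now the three bonds C5-O7, O8-H7 and O7-H7 once more. Once 95% of the stretch of the path in which the bonds change lies behind, the electronic energy at B3LYP-D3(BJ)/def2-SVP in the gas phase has come to 31.8 kcal/mol below the complex of the two partners; C5-O7 measures 1.45 Å (bond order 0.93), O8-H7 measures 0.98 Å (0.79), O7-H7 measures 1.81 Å (0.07).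

At 95% of that stretch the path is not yet at its end: the energy there lies 5.4 kcal/mol above the minimum at the product end of the path. The step has a -37.2 kcal/mol reaction energy between the minima at the two ends of the path, in electronic energy at B3LYP-D3(BJ)/def2-SVP in the gas phase.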